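`Fc1cccc([C:2]#[N+:5][S-:8])c1.CS[CH:1]=[CH2:9]>>CS[C@@H:1]1[C:2](c2cccc(F)c2)=[N:5][S:8][CH2:9]1`

`[CH:2]#[N+:5][S-:8].CS[CH:1]=[CH2:9]>>CS[C@H:1]1[CH:2]=[N:5][S:8][CH2:9]1`

As drawn, from left to right, either reaction is a 1,3-dipolar cycloaddition of a nitrile sulfide to an alkene.

The single change between the two structures is the group on C2: the 3-fluorophenyl member carries a 3-fluorophenyl group there, the hydrogen member a hydrogen atom. C2 gains a bond in the reaction: the changed group sits directly on a reacting atom. In the aryl ring, fluorine stands meta to the ring carbon attached to C2. Each nitrile sulfide is a three-atom chain of C2, N5 and S8, with a triple bond C2-N5, a formal positive charge on N5 and a formal negative charge on S8. The partner in both members is methyl vinyl sulfide, whose double bond joins C1, which bears the methylthio group, to the terminal methylene carbon C9. As drawn, two bonds form: C2-C1 and S8-C9. C1-C9 drops to a single bond, and C2-N5 is a double bond in the product. No atom leaves either molecule, and the product carries no formal charges. Each product is a neutral five-membered ring holding sulfur and nitrogen side by side. Within that ring the atoms run C1, C2, N5, S8, C9, and the group on C2 and the methylthio group stand on neighbouring carbons.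

All barriers here come from one level, B3LYP-D3(BJ)/def2-SVP, in the gas phase; each structure is optimised at B3LYP-D3(BJ)/def2-SVP, and the harmonic frequencies are computed on it at the same level; for either member a barrier is the height above the separated molecules; gaps of 1.0 kcal/mol or less are left uncalled; the free energies are for 298.15 K, each molecule taken as an ideal gas at 1 atm; from two separated molecules a barrier in free energy also counts the free motion that is lost when the two move as one at the saddle point, which the electronic energy leaves out.

The barriers in electronic energy are 5.8 kcal/mol for the 3-fluorophenyl member and 5.9 kcal/mol for the hydrogen member: 0.1 kcal/mol apart, and so too close to call.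

For the 3-fluorophenyl member the barrier in free energy is 19.8 kcal/mol, for the hydrogen member it is 17.8 kcal/mol; between the two lies a gap of 2.0 kcal/mol, the hydrogen member being the lower.

With the change of the kind of energy the 3-fluorophenyl member's barrier moves by +14.0 kcal/mol and the hydrogen member's by +11.9 kcal/mol; the gap between the two, counted as the hydrogen member's barrier less the 3-fluorophenyl member's, changes from +0.1 kcal/mol to -2.0 kcal/mol, by 2.1 kcal/mol.

Across 522 counted pairs of 364 reactions in this class, the sizes of the moves have these medians: 13.0 kcal/mol for a barrier, 0.5 kcal/mol for a gap; for eight of ten gaps the move is 1.0 kcal/mol or less; 284 of the pairs have a gap that is called in electronic energy: in free energy the order is kept in 229 of these, turned round in 1 and too close to call in 54; this pair is one of those counted.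

For a further pair of this class, the estimate of the gap in free energy is the gap in electronic energy, to within 1.0 kcal/mol in eight cases of ten; a barrier by itself moves by 13.0 kcal/mol in the median, at least twice as far as a gap (0.5 kcal/mol); none of these numbers says how accurate the harmonic treatment is.

The gap of this pair moves by 2.1 kcal/mol, which lies beyond the 1.0 kcal/mol of eight in ten; the order of the two is too close to call in electronic energy and called in free energy, with the hydrogen member the lower.

How often such an estimate holds was counted on some computed cases of the class; for further cases it may hold less often.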